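Read as drawn, the two partners carry their substituents right beside the reacting atoms. In the azide `C=CC[N:8]=[N+:2]=[N-:4]`, an allyl group sits on N8, at one end of the chain N8, N2, N4, and N4 at the other end carries no substituent. In the alkene `N#CC[CH:1]=[CH2:3]`, a cyanomethyl group sits on C1, and C3 is a methylene end. One saturated carbon stands between the cyano group and C1.

Each end of the azide has to bond to one end of the alkene, and the molecules can meet in two ways. One way is drawn as `C=CC[N:8]=[N+:2]=[N-:4].N#CC[CH:1]=[CH2:3]>>C=CC[N:8]1[N:2]=[N:4][C@@H:1](CC#N)[CH2:3]1`. Here N8-C3 and N4-C1 form; this is the substituted carbon at terminal nitrogen path. The other way is drawn as `C=CC[N:8]=[N+:2]=[N-:4].N#CC[CH:1]=[CH2:3]>>C=CC[N:8]1[N:2]=[N:4][CH2:3][C@H:1]1CC#N`. Here N8-C1 and N4-C3 form; this is the substituted carbon at substituted nitrogen path. In both products N8, N2, N4, C1 and C3 close a ring of five atoms, the allyl group stays on N8, and C1 keeps the cyanomethyl group. On both paths C1-C3 drops to a single bond, and N8-N2 drops to a single bond as well. The two paths differ in whether C1 ends up bonded to N4 or to N8.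

The forecaster reasoned that the saturated carbon would insulate the cyano group from the double bond. That group should then act only inductively. The alkene should behave like an alkyl-substituted terminal olefin with the larger lobe of its occupied pi orbital on C3. The forecaster thought that N4 would carry the larger coefficient in the empty orbital of the azide. Matching the large lobes should pair C3 with N4 and C1 with N8. The forecaster argued that the inductive pull would nudge toward the rival pairing, and it judged that this would narrow the difference without reversing it. The forecaster expected that the substituted carbon at substituted nitrogen path would have the lower barrier, and it guessed a definite size for the gap.

Here the level is ωB97M-V/def2-TZVP//B3LYP-D3(BJ)/def2-SVP in the gas phase, energies are told in electronic energy and a barrier is measured from the separated molecules, save where something else is named. On the ordering of the paths, the blind forecast that the substituted carbon at substituted nitrogen path would have the lower barrier does not hold: the barrier in electronic energy above the separated molecules at ωB97M-V/def2-TZVP//B3LYP-D3(BJ)/def2-SVP in the gas phase on the substituted carbon at substituted nitrogen path, 19.1 kcal/mol, is higher than that on the substituted carbon at terminal nitrogen path, 17.4 kcal/mol. The blind forecast of 1.5 kcal/mol for the gap by which the substituted carbon at substituted nitrogen path would lie below the other, both barriers taken in electronic energy above the separated molecules at ωB97M-V/def2-TZVP//B3LYP-D3(BJ)/def2-SVP in the gas phase, came out 3.2 kcal/mol too large.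

The next question is how each path arranges its two forming bonds at its saddle point. Both transition states hold the reacting atoms in a ring of five atoms. On the path that joins C1 to N4, the optimised structure has N8-C3 at 2.11 Å and N4-C1 at 2.16 Å at the transition state of the substituted carbon at terminal nitrogen path. Bond orders are Wiberg bond orders in the IAO basis, at B3LYP-D3(BJ)/def2-SVP. In those terms, N8-C3 and N4-C1 are about equally far along at the transition state of the substituted carbon at terminal nitrogen path. Turning to the path that joins C1 to N8, the calculation finds N8-C1 at 2.15 Å and N4-C3 at 2.09 Å at the transition state of the substituted carbon at substituted nitrogen path.

With both structures in view, the energies can be set side by side. The substituted carbon at terminal nitrogen path is favoured over the substituted carbon at substituted nitrogen path, of the paths computed. In numbers, the barrier in electronic energy above the separated molecules at ωB97M-V/def2-TZVP//B3LYP-D3(BJ)/def2-SVP in the gas phase of the substituted carbon at terminal nitrogen path lies 1.7 kcal/mol below that of the substituted carbon at substituted nitrogen path.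

How far have the forming bonds come on each path? The mean share of their change in bond order that the two forming bonds have made at the transition state of the substituted carbon at substituted nitrogen path, 37%, and that at the transition state of the substituted carbon at terminal nitrogen path, 36%, are about the same. As for the balance between the two forming bonds, the synchronicity at the transition state of the substituted carbon at terminal nitrogen path, 0.99, is larger than that at the transition state of the substituted carbon at substituted nitrogen path, 0.92. On position along the path, the transition state is early in both paths.

The products come next. The reaction energy in electronic energy between the separate, relaxed molecules of the two sides at ωB97M-V/def2-TZVP//B3LYP-D3(BJ)/def2-SVP in the gas phase on the substituted carbon at substituted nitrogen path, -32.2 kcal/mol, and that on the substituted carbon at terminal nitrogen path, -31.8 kcal/mol, are about the same. A second pair of barriers remains. The barrier in electronic energy above the separated molecules at B3LYP-D3(BJ)/def2-SVP in the gas phase on the substituted carbon at terminal nitrogen path, 10.6 kcal/mol, is lower than that on the substituted carbon at substituted nitrogen path, 11.9 kcal/mol.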